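Start from the drawing: `[c:5]1([NH:2][C:6](=[O:4])[c:7]2scc[cH:3]2)c(S(=O)(=O)c2ccccc2)c([nH]n1)SC`. The origin of the energies and structures is a neural network potential named OrbMol v2. Begin at the phenyl ring: it hangs on a sulfonyl group, whose sulfur sits on a carbon of a pyrazole ring. One neighbour of that carbon holds a methylthio group and leads to the ring nitrogen bearing hydrogen. The other neighbour is C5, which carries N2. N2 bears H2 and joins C6, which holds O4 and leads on to C7 of a thiophene ring. C3 is the ring carbon on one side of C7, with the ring sulfur on the other. No bond forms or breaks: this is a turn about the carbon-nitrogen bond in an N-aryl amide. On C6 sit O4 and C7; on N2 sit H2 and C5. Questions for the drawing: which atom keeps O4 company at each end? Does C5-N2 sit still while the amide turns? Does N2 stay flat on the way over? Does C6-N2 stretch, and does C6-O4 respond? Does the thiophene ring follow the turn? How much energy does the trip cost? The side of O4 is held by C5 in the starting form and by H2 in the final form. At the top of the barrier the torsion O4-C6-N2-H2 comes to 72°; it is about 180° in the starting form and about 10° in the final form. The torsion O4-C6-N2-C5 is about -5° in the starting form, -61° at the top of the barrier and about -170° in the final form. At the top of the barrier C5 and H2 straddle the carbonyl plane and lean toward O4. C5-N2 turns as well on the way. At the top of the barrier the total of the bond angles around N2 comes to about 345°; it is 360° in the starting form and 360° in the final form. In the starting form C6-N2 is 1.38 Å, at the top of the barrier 1.45 Å, in the final form 1.38 Å. C6-O4 moves from 1.21 Å through 1.20 Å at the top of the barrier to 1.21 Å. The potential imitates ωB97M-V/def2-TZVPD. The departure from flat about C6-C7 goes from about 10° in the starting form to about 5° at the top of the barrier and to about 20° in the final form. The measure is gas-phase electronic energy, from the first minimum. The path crosses a saddle point 9.0 kcal/mol above the start. The barrier rests on one initial conformer. The end minus the start is 0.3 kcal/mol, too little to call one the lower. Only one of the two ways over the top was calculated.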